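`C[N+:7](C)([O-:5])[CH2:1][C:9]#[C:8]c1ccc(F)cc1`

Nitrogen N7 of the reactant carries two methyl groups, the negatively charged oxygen O5 and the methylene carbon C1, and it bears the formal positive charge. C1 is joined to the alkyne carbon C9, and the other alkyne carbon, C8, bears a fluorophenyl ring. The step as drawn is `C[N+:7](C)([O-:5])[CH2:1][C:9]#[C:8]c1ccc(F)cc1>>C[N:7](C)[O:5][C:8](c1ccc(F)cc1)=[C:9]=[CH2:1]`. The step drawn here, read from left to right, is a [2,3] shift of propargylamine N-oxides to O-allenyl hydroxylamines. The two sides show that C8-O5 forms and C1-N7 breaks. The drawing also has C8-C9 drop to a double bond, and C9-C1 rises to a double bond. What are the lengths of the forming and breaking bonds at the saddle point, and which of them has come further?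

The optimised structure has 2.15 Å for C8-O5 and 2.04 Å for C1-N7 at the transition state. The ends of the path supply C1-N7 measuring 1.54 Å at the reactant end of the path and C8-O5 measuring 1.38 Å at the product end of the path. Bond orders are Wiberg bond orders in the IAO basis and charges are IAO charges, at B3LYP-D3(BJ)/def2-SVP. The two reacting bonds appear as C8-O5 with a bond order of 0.27 at the transition state and C1-N7 with a bond order of 0.43. C8-O5 has covered 26% of the way to its product bond order, and C1-N7 has covered 51% of the way to its product bond order. At the transition state, C8-O5 is less advanced than C1-N7. Where between reactant and product does this point lie? The two forming and breaking bonds have made 39% of their change in bond order on average at the transition state, and this is an early transition state.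

How does charge shift on the two heteroatoms along the way? The oxygen shows O5 with a charge of -0.70 e at the reactant end of the path beside O5 with a charge of -0.49 e at the transition state. On the nitrogen stand N7 with a charge of 0.29 e at the reactant end of the path and N7 with a charge of 0.19 e at the transition state.

How high is the climb to this saddle point? Unless the sentence names something else, read every energy as electronic energy at ωB97M-V/def2-TZVP on geometries from B3LYP-D3(BJ)/def2-SVP in the gas phase and every barrier as measured from the minimum at the reactant end of the path. The step has a barrier that comes to 20.2 kcal/mol in electronic energy above the minimum at the reactant end of the path at ωB97M-V/def2-TZVP//B3LYP-D3(BJ)/def2-SVP in the gas phase. Where does the step end? The calculation closes it with a reaction energy that comes to -15.5 kcal/mol in electronic energy between the minima at the two ends of the path at ωB97M-V/def2-TZVP//B3LYP-D3(BJ)/def2-SVP in the gas phase.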